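In `FC(F)(F)[C:3]1=[C:1](C(F)(F)F)[C@:4]2(c3ccco3)O[C@H:5]1[CH:2]=[CH:6]2>>FC(F)(F)[C:3]#[C:1]C(F)(F)F.c1coc(-[c:4]2o[cH:5][cH:2][cH:6]2)c1`, which bonds between the labelled atoms are made and broken, and how far does the barrier of this step depend on the calculation?

The step drawn here, read from left to right, is a retro-Diels-Alder loss of an alkyne from a 7-oxanorbornadiene to a furan.

Let us go through it bond by bond. C4-C1 and C5-C3 are the two bonds that break, and they are the two single bonds that tie the C3-C1 unit to the rest of the reactant. No bond forms between atoms that were apart; every other change is a change of order between atoms already joined.

Now the reactant as drawn. Going round its carbon ring, the six atoms are C1, C3, C5, C2, C6 and C4, and one oxygen atom bridges C4 and C5. That oxygen closes two five-membered rings, one through C2 and C6, the other through C1 and C3. C3 and C1 are joined by a double bond, and each carries a trifluoromethyl group. C2 and C6 are joined by the other double bond, and each carries one hydrogen. At the bridgeheads, C5 carries one hydrogen, while C4 carries a furan ring, attached through the ring carbon next to its oxygen. That furan ring takes part in none of the changes.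

C3-C1 rises to a triple bond, which gives the alkyne with a trifluoromethyl group on each of its carbons. C4-C6 and C2-C5 each rise to a double bond, and C6-C2 drops to a single bond. The oxygen stays bonded to C4 and C5, and its ring through C2 and C6 is the new furan, joined at C4 to the furan ring that was already there.

Both barriers are electronic energies in the gas phase, counted from the reactant at its lowest located minimum, on geometries from B3LYP-D3(BJ)/def2-SVP. From M06-2X/def2-TZVP to ωB97M-V/def2-TZVP this step's barrier goes from 30.9 kcal/mol to 35.5 kcal/mol: by +4.6 kcal/mol. Over 153 steps of the class, computed alike, that change has a median of +3.8 kcal/mol; its middle eight tenths run from +3.4 kcal/mol to +4.3 kcal/mol: this step lies over the upper end of that span. In eight of ten or more of these steps the class's median, added to the barrier at M06-2X/def2-TZVP, gave the barrier at ωB97M-V/def2-TZVP to within 0.5 kcal/mol: on a next step of the class computed alike allow for that much. For this step the sum did not come within the allowance: 34.7 kcal/mol, 0.8 kcal/mol from its barrier at ωB97M-V/def2-TZVP.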